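`C[C:4](C)=[O+:1][O-:8].COC(=O)CC[OH:5]`

Two methyl groups sit on C4, the carbon of the carbonyl oxide `C[C:4](C)=[O+:1][O-:8]`, in which O1 carries the formal positive charge and the terminal oxygen O8 the formal negative charge. The second molecule, `COC(=O)CC[OH:5]`, is a methyl ester with a hydroxyl group, O5-H5, at the end of its chain; a methylene group sits next to O5, and a second methylene group links that one to the carbonyl carbon of the ester. The step as drawn is `C[C:4](C)=[O+:1][O-:8].COC(=O)CC[OH:5]>>COC(=O)CC[O:5][C:4](C)(C)[O:1][OH:8]`. The step drawn here, read from left to right, is an addition of the O-H bond of a single water or alcohol molecule across a carbonyl oxide, computed in the gas phase. The product side is a single molecule, `COC(=O)CC[O:5][C:4](C)(C)[O:1][OH:8]`, with an ether oxygen at O5 and a hydroperoxide group built from O1, O8 and H5. Two bonds are new there: C4-O5 joins the carbon of the carbonyl oxide to the alcohol oxygen, and O8-H5 places the hydroxyl hydrogen on the terminal oxygen. One bond is gone: O5-H5 breaks. C4-O1 drops to a single bond, and the product as drawn bears no formal charge on O1 or O8. C4 has three bonded neighbours in the carbonyl oxide and four in the product. O5 has one carbon neighbour in the alcohol and two in the product, while O8 has one bonded neighbour in the carbonyl oxide and two in the product. Throughout this class two molecules become one; for both reaction energies the reactant side's energy is taken off the product side's: a difference between the separate, relaxed molecules of the two sides; energies, geometries and harmonic frequencies alike come from B3LYP-D3(BJ)/def2-SVP, gas phase. For this step the calculation gives a reaction energy of -43.8 kcal/mol in electronic energy and of -40.4 kcal/mol with zero-point energy: its correction is +3.4 kcal/mol. Zero-point energy is what vibrations hold even at absolute zero; where two molecules join, part of their translation and rotation turns into new vibrations, which add to the product side's zero-point energy. Leaving the class aside and counting all 22,029 computed steps in which two molecules become one, none larger than 28 non-hydrogen atoms, the corrections centre on a median of +4.5 kcal/mol, with four in five between +3.4 kcal/mol and +5.6 kcal/mol; a step of an unknown class can go by this: add 4.5 kcal/mol to its electronic reaction energy, give or take 1.1 kcal/mol. That margin comes from the classes counted, most of them cycloadditions, and holds less often outside them. Among 95 counted steps of this class the median correction is +3.7 kcal/mol; +2.9 kcal/mol to +4.9 kcal/mol holds four in five; the step told here stands inside that range. The reaction energy with zero-point energy of a further step of this class is estimated by its electronic reaction energy plus 3.7 kcal/mol, the margin being 1.2 kcal/mol, as far as that range reaches from the median; both margins are on the correction between the two kinds of energy, neither on the level's own error. Here the rule by the count of molecules yields -39.3 kcal/mol and the calculation -40.4 kcal/mol: a gap of 1.1 kcal/mol, inside that rule's margin of 1.1 kcal/mol. With the class known, -43.8 kcal/mol plus 3.7 kcal/mol comes to -40.1 kcal/mol, which leaves 0.3 kcal/mol to the computed -40.4 kcal/mol, inside the class's margin of 1.2 kcal/mol; on this step the class's rule is the closer of the two.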